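The case starts from two drawn molecules and one drawn product: `NC(=O)/[CH:9]=[CH:1]/c1ccncc1Nc1ccc(N2CCN(C)CC2)cc1.[cH:3]1[cH:4]o[cH:6][cH:2]1>>c1(Nc2ccc(N3CCN(CC3)C)cc2)cnccc1[C@H:1]1[C@@H:9]([C@@H:6]2O[C@H:4]1[CH:3]=[CH:2]2)C(=O)N`. In the substrate, C1 and C9 are joined by a double bond. C1 is attached to a pyridine ring and C9 carries a primary amide group. On the pyridine ring, the carbon next to the one bearing C1 holds a nitrogen link to a benzene ring, and the far side of that benzene ring carries a piperazine ring with a methyl group. The furan is a five-membered ring with one oxygen. That oxygen is bonded to C4 and C6, and C3 and C2 lie between them. In the drawn furan, C4-C3 and C2-C6 are double bonds and C3-C2 is a single bond. In the product, C1-C4 and C9-C6 are new bonds. C1-C9, C4-C3 and C2-C6 each drop to a single bond, and C3-C2 becomes double. The oxygen now bridges C4 and C6. This is a Diels-Alder reaction.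

How high does the barrier lie, and how long are the two new bonds at the saddle point? The forecaster saw the drawings, the bonds that change, the method and what was asked, and no number. The forecaster reasoned that furan would be a poor diene because the step would cost it the stabilisation of its ring. The forecaster thought the alkene only modestly activated. The amide should be a weak acceptor because its nitrogen lone pair would feed the carbonyl. Conjugation on both sides of the alkene should also be lost at the transition state. The forecaster concluded that these costs would weigh on the barrier.

For the two bonds, the forecaster weighed two polarising groups against each other. Attack at C1 would place charge on C9 next to the amide. Attack at C9 would place charge on C1, where the pyridine ring could delocalise it. The forecaster judged the pyridine the better acceptor. C9-C6 should therefore be the shorter bond at the saddle point, and C1-C4 should be the longer one. The forecaster assumed a fairly late transition state for furan. The amide was expected to offset the pyridine in part.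

Structures and energies were obtained with a neural network potential named OrbMol v2. The potential aims to copy ωB97M-V with def2-TZVPD. A small network taught on similar steps at the potential's target DFT level corrected both geometries and energies. Barriers count from the complex of both partners, as gas-phase electronic energy. For the height of the step, the computation gives a barrier that comes to 24.6 kcal/mol. The blind forecast of 27.0 kcal/mol for the barrier lies 2.4 kcal/mol over the calculated value. For the step as a whole, the computed result is an energy of reaction of -5.4 kcal/mol between the minima at either end. The start is one located arrangement of the partners, in one conformer, which need not be the lowest.

Now the bonds. Wiberg bond orders and charges stem from GFN2-xTB. At the former alkene, the saddle point shows a C1-C9 bond order of 1.39 in the transition state. Around the furan ring, the computed structure has a C4-C3 bond order of 1.29, a C3-C2 bond order of 1.57 and a C2-C6 bond order of 1.30.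

Now the bond between C1 and C4. The optimised structure shows a C1-C4 bond order of 0.38 and C1-C4 at 2.07 Å at the saddle point. The forecast of 2.30 Å for C1-C4 is 0.23 Å longer than the calculated value. The bond between C9 and C6 remains. In the calculation it shows a C9-C6 bond order of 0.36 and C9-C6 at 2.13 Å at the transition state. The forecast of 2.05 Å for C9-C6 is 0.08 Å shorter than the calculated value. The guess that C9-C6 would be the shorter of the two new bonds did not hold. The carbonyl group on the alkene lies away from the diene (exo), and the other approach is not told here.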